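`c1coc([C:4](=[O:5])[SiH3:7])n1>>c1coc([C:4][O:5][SiH3:7])n1`

`O=[N+]([O-])c1ccc([C:4](=[O:5])[SiH3:7])cc1>>O=[N+]([O-])c1ccc([C:4][O:5][SiH3:7])cc1`

The two reactions shown share their class: either one, taken from left to right as drawn, is a 1,2-shift of silicon from carbon to oxygen in an acylsilane.

The oxazol-2-yl member and the 4-nitrophenyl member share the same three reacting atoms: C4, O5 and Si7. On the left-hand side of each reaction stands the acylsilane, in which C4 is a carbonyl carbon, doubly bonded to O5 and singly bonded to Si7 and to a ring carbon. On the right-hand side stands an isomer of that molecule in which C4 carries two bonds, one to O5 and one to the ring carbon. In both members, Si7-O5 is the new bond on the right-hand side, Si7-C4 is lost, and C4-O5 drops to a single bond. The group on C4 is what changes from one member to the other. In the oxazol-2-yl member it is a five-membered ring holding one oxygen and one nitrogen, joined through the ring carbon between those two atoms. In the 4-nitrophenyl member it is a benzene ring joined through the carbon para to the nitro group. On both sides of each reaction this ring stands directly on C4, an atom whose bonds change, and the nitro group lies further off.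

Two reaction energies within 1.0 kcal/mol of each other are too close to call; otherwise the more negative one is named as the lower; neither kind of energy has structures of its own: structures and harmonic frequencies are those of B3LYP-D3(BJ)/def2-SVP; only the kind of energy changes; level and medium stay B3LYP-D3(BJ)/def2-SVP and the gas phase; for both members the reaction energy is taken between the reactant and the product, each at its lowest located minimum, right-hand side less left-hand side; each free energy is that of ideal gases at 1 atm and 298.15 K.

Taken in electronic energy, the reaction energy is 34.6 kcal/mol in the oxazol-2-yl member's case and 32.9 kcal/mol in the 4-nitrophenyl member's; the 4-nitrophenyl member's reaction energy is the lower of the two, by 1.7 kcal/mol.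

The oxazol-2-yl member has a reaction energy of 34.0 kcal/mol in free energy, the 4-nitrophenyl member one of 32.4 kcal/mol; the difference comes to 1.6 kcal/mol, and the lower value belongs to the 4-nitrophenyl member.

The difference, the 4-nitrophenyl member's reaction energy less the oxazol-2-yl member's, is itself a reaction energy: that of a formal exchange, the 4-nitrophenyl member's reaction run forwards and the oxazol-2-yl member's run backwards.

The oxazol-2-yl member's reaction energy shifts by -0.6 kcal/mol between electronic energy and free energy; the 4-nitrophenyl member's shifts by -0.5 kcal/mol; the difference between the two changes by 0.1 kcal/mol, from -1.7 kcal/mol to -1.6 kcal/mol.

For 98 pairs from 80 reactions of the class, a reaction energy shifts by 0.8 kcal/mol in the median, a difference by 0.4 kcal/mol (sizes only); eight in ten differences change by 0.6 kcal/mol at most; ranking is possible in electronic energy for 47 pairs: in free energy the ranking comes out the same in 41, opposite in none, too close to call in 6; that count includes this pair.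

For one more pair from the class, estimate the difference in free energy by the one in electronic energy; eight times out of ten the two lie within 0.6 kcal/mol; in 41 of the 47 ranked pairs the lower member stays the same; the 0.4 kcal/mol of a difference compares with 0.8 kcal/mol for a reaction energy on its own: at least double; the 0.6 kcal/mol reflects how the differences scatter, not how accurate the harmonic treatment is.

Carried over unchanged, this pair's difference would be off by 0.1 kcal/mol, within the 0.6 kcal/mol allowed; the 4-nitrophenyl member stays the lower member, in electronic energy and in free energy.

How often such an estimate holds was counted on some computed cases of the class; for further cases it may hold less often.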